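Two bonds have to be made in `Fc1cccc([N:9]=[N+:2]=[N-:1])c1.NC(=O)[CH:5]=[CH2:6]>>NC(=O)[C@@H:5]1[N:1]=[N:2][N:9](c2cccc(F)c2)[CH2:6]1`, N9-C6 and N1-C5, and none has to be broken. N9-N2 drops to a single bond, and C6-C5 drops to a single bond. N1-N2 is drawn double on both sides of the arrow. One partner is a benzene ring with a fluorine meta to an azide group, whose three nitrogens form a chain: N9 stands on the ring carbon, N2 in the middle with a formal plus charge, and N1 at the end with a formal minus charge. The other partner is acrylamide: C5 carries the amide group and one hydrogen, and C6 is the methylene end of the double bond. Each partner thus offers two ends, N9 and N1 on the azide, C5 and C6 on the alkene, and N2 receives no new bond. The product pairs these ends in one way: N9, with its fluorophenyl group, is joined to the methylene carbon C6, and the end nitrogen N1 is joined to the amide-bearing carbon C5. Tracing the connections around the product gives a ring of five atoms, C5, N1, N2, N9 and C6, with three nitrogens in a row. C5 is now a stereocentre with four different neighbours, and the drawn product carries no formal charge. All of this happens here in one step, through one saddle point. At that saddle point the reacting atoms form a ring of five atoms, N9, C6, C5, N1 and N2, and the amide carbonyl group is s-cis to the reacting C6-C5 double bond. No structure was relaxed in a solvent: each number there rests on single points at the gas-phase geometries and is set against the gas phase; energies are electronic, at B3LYP-D3(BJ)/def2-SVP, the barrier counted from the complex of the two partners; 0.5 kcal/mol or less counts as about the same. The calculation assigns the step a barrier of 18.3 kcal/mol in the gas phase. For acetonitrile, the conductor-like model lowers the barrier by 0.7 kcal/mol; SMD lowers it by 1.6 kcal/mol. The amide group stands on C5 on both sides of the arrow. For toluene, the conductor-like model lowers the barrier by 0.4 kcal/mol; SMD lowers it by 1.5 kcal/mol: the first counts as about the same as in the gas phase. The fluorine stands on its ring carbon on both sides of the arrow. Between the two solvents in the conductor-like model the barrier differs by 0.3 kcal/mol, which counts as about the same. By charge is meant the IAO charge. The labelled atoms are the azide nitrogens N9, N2 and N1 and the alkene carbons C5 and C6; at them N9-C6 and N1-C5 form, N9-N2 and C6-C5 drop to single bonds, and N1-N2 is drawn double on both sides. Signs aside, the labelled atoms bear 0.26 e less charge at the transition state than at the reactant end of the path. Take 100 steps computed alike whose labelled atoms bear over 0.10 e less charge, signs aside, at the transition state: acetonitrile in the conductor-like model lowers the barrier in 31 of them, leaves it about the same in 37 and raises it in 32; this step is among the 31 with the lower barrier; in SMD acetonitrile lowers this step's barrier.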